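`CO[C:1]([O:4][CH2:6][C:3](c1cccc(C(F)(F)F)c1)=[CH2:7])=[S:2]`

C1 carries a methoxy group and a double bond to the sulfur S2, and C3 carries a phenyl ring with a trifluoromethyl group meta to its point of attachment, in the reaction as drawn: `CO[C:1]([O:4][CH2:6][C:3](c1cccc(C(F)(F)F)c1)=[CH2:7])=[S:2]>>CO[C:1](=[O:4])[S:2][CH2:7][C:3](c1cccc(C(F)(F)F)c1)=[CH2:6]`. As drawn, from left to right, this step is a [3,3] rearrangement of an O-allylic thiono compound to the S-allylic thiolo compound, drawn as one step. The left-hand molecule, `[CH2:7]=[C:3]([CH2:6][O:4][C:1](=[S:2])OC)c1cccc(C(F)(F)F)c1`, is the thiono compound: C1 holds the methoxy oxygen, the oxygen O4 by a single bond and S2 by a double bond. O4 is tied to the methylene carbon C6, C6 is tied to C3, and C3 holds the terminal methylene carbon C7 by a double bond. The right-hand molecule, `[CH2:6]=[C:3]([CH2:7][S:2][C:1](=[O:4])OC)c1cccc(C(F)(F)F)c1`, is the thiolo compound: C1 holds the methoxy oxygen, O4 by a double bond and S2 by a single bond. S2 is tied to the methylene carbon C7, C7 is tied to C3, and C3 holds the terminal methylene carbon C6 by a double bond. The two molecules are isomers. On the product side, S2-C7 forms as a new bond, and O4-C6 breaks. S2-C1 and C3-C7 each drop to a single bond, while C1-O4 and C6-C3 each rise to a double bond. The three-carbon unit of C6, C3 and C7 bears one substituent, the aryl ring at its middle carbon C3, and its two ends hold hydrogens and no further group. All energies are electronic energies in the gas phase; the geometries come from B3LYP-D3(BJ)/def2-SVP and stay the same at both levels; by reaction energy is meant the difference between the reactant and the product, each at its lowest located minimum. For this step the calculation gives a reaction energy of -18.5 kcal/mol at B3LYP-D3(BJ)/def2-SVP and of -20.0 kcal/mol at ωB97M-V/def2-TZVP: the reaction energy shifts by -1.5 kcal/mol. Over 344 counted steps of this class, shifts run from -1.9 kcal/mol to -0.8 kcal/mol in eight cases of ten, with a median of -1.3 kcal/mol; among those counted, this step lies inside that span. With a further step of this class in hand, take 1.3 kcal/mol off the value at B3LYP-D3(BJ)/def2-SVP, and the result estimates its reaction energy at ωB97M-V/def2-TZVP, usually to within 0.6 kcal/mol (how far the span above reaches from its median); that margin is on the change of level alone. For this step the rule yields -18.5 kcal/mol less 1.3 kcal/mol, that is -19.8 kcal/mol; the value computed at ωB97M-V/def2-TZVP is -20.0 kcal/mol; 0.2 kcal/mol apart, inside the margin.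

How often such an estimate holds was counted on some computed cases of the class; for further cases it may hold less often.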